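Four bonds have to be made or broken in `O=[c:4]1[o:2][n:1][c:5]([CH2:9]CCc2ccccc2)[o:8]1>>O=[C:4]=[O:2].c1ccc(CC[CH2:9][N:1]=[C:5]=[O:8])cc1`: C9-N1 forms, and C9-C5, N1-O2 and C4-O8 break. As drawn, from left to right, this step is a loss of carbon dioxide from a dioxazolone to an isocyanate (the Lossen type). The reactant is a five-membered ring: N1 is double-bonded to C5, O2 links N1 to C4, O8 links C4 back to C5, and C4 also carries a doubly bonded oxygen outside the ring. C5 bears C9, the end of a three-carbon chain that terminates in a phenyl ring. Breaking N1-O2 and C4-O8 opens the ring and releases C4, with O2 and its other oxygen, as carbon dioxide, in which O2-C4 rises to a double bond. C9 leaves C5 and forms its new bond to N1, so the chain ends up on nitrogen. C5-O8 rises to a double bond, and N1, C5 and O8 make up the isocyanate unit of the second product.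

How high is the saddle point of this reorganisation, how much energy does the whole change release, and how far do these numbers differ from level to level? The saddle point and the minima on both sides were optimised at B3LYP-D3(BJ)/def2-SVP, and every other level named below is a single point on those structures. For the energies, what follows is electronic energy at B3LYP-D3(BJ)/def2-SVP in the gas phase wherever nothing else is named, with each barrier counted from the reactant at its lowest located minimum. The step faces a barrier of 38.7 kcal/mol in electronic energy above the reactant at its lowest located minimum at B3LYP-D3(BJ)/def2-SVP in the gas phase. The overall change comes with a reaction energy of -37.8 kcal/mol in electronic energy between the separate, relaxed molecules of the two sides at B3LYP-D3(BJ)/def2-SVP in the gas phase.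

What does the saddle point cost once the energy is taken at another level? The first single point gives a barrier of 39.3 kcal/mol in electronic energy above the reactant at its lowest located minimum at B3LYP/def2-SVP//B3LYP-D3(BJ)/def2-SVP in the gas phase. The overall change now comes with a reaction energy of -44.2 kcal/mol in electronic energy between the separate, relaxed molecules of the two sides at B3LYP/def2-SVP//B3LYP-D3(BJ)/def2-SVP in the gas phase. In electronic energy in the gas phase, the change from B3LYP-D3(BJ)/def2-SVP to B3LYP/def2-SVP//B3LYP-D3(BJ)/def2-SVP moves the barrier, counted from the reactant at its lowest located minimum, by 0.5 kcal/mol, which counts as about the same. Another basis set enters with the second single point, which shows a barrier of 39.2 kcal/mol in electronic energy above the reactant at its lowest located minimum at B3LYP/6-31G(d)//B3LYP-D3(BJ)/def2-SVP in the gas phase. For the overall change it yields a reaction energy of -39.8 kcal/mol in electronic energy between the separate, relaxed molecules of the two sides at B3LYP/6-31G(d)//B3LYP-D3(BJ)/def2-SVP in the gas phase. In electronic energy in the gas phase, the change from B3LYP-D3(BJ)/def2-SVP to B3LYP/6-31G(d)//B3LYP-D3(BJ)/def2-SVP moves the barrier, counted from the reactant at its lowest located minimum, by 0.5 kcal/mol, which counts as about the same.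

The basis set of the optimisation returns in the third single point, now with another method. That calculation arrives at a barrier of 46.6 kcal/mol in electronic energy above the reactant at its lowest located minimum at PBE0-D3(BJ)/def2-SVP//B3LYP-D3(BJ)/def2-SVP in the gas phase. Its figure for the overall change is a reaction energy of -32.3 kcal/mol in electronic energy between the separate, relaxed molecules of the two sides at PBE0-D3(BJ)/def2-SVP//B3LYP-D3(BJ)/def2-SVP in the gas phase. In electronic energy in the gas phase, the change from B3LYP-D3(BJ)/def2-SVP to PBE0-D3(BJ)/def2-SVP//B3LYP-D3(BJ)/def2-SVP raises the barrier, counted from the reactant at its lowest located minimum, by 7.9 kcal/mol. In the last single point, method and basis set both differ from those of the optimisation. The step there has a barrier of 46.7 kcal/mol in electronic energy above the reactant at its lowest located minimum at M06-2X/def2-TZVP//B3LYP-D3(BJ)/def2-SVP in the gas phase. The overall change is assigned a reaction energy of -37.4 kcal/mol in electronic energy between the separate, relaxed molecules of the two sides at M06-2X/def2-TZVP//B3LYP-D3(BJ)/def2-SVP in the gas phase. In electronic energy in the gas phase, the change from B3LYP-D3(BJ)/def2-SVP to M06-2X/def2-TZVP//B3LYP-D3(BJ)/def2-SVP raises the barrier, counted from the reactant at its lowest located minimum, by 7.9 kcal/mol.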